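Start with the groups: in `C/[CH:8]=[CH:7]\N.N=[C:5]=[O:2]>>[H]/N=[C:5]1/[O:2][CH:7](N)[CH:8]1C` the amino group sits on C7 and the methyl group on C8, cis across the C7-C8 double bond of the enamine, and the partner, isocyanic acid, has C5 between an imino nitrogen and O2.

The steps classed with this one are steps that start from two molecules, taken from a public data set and computed anew; they share one pattern of bonds with it: a carbon-carbon bond forms, a carbon-oxygen bond forms, a carbon-carbon double bond becomes a single bond and a carbon-oxygen double bond becomes a single bond. For the class it counts which bonds change and which of them share an atom, nothing else in the molecules; no member has more than 10 non-hydrogen atoms.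

Atoms for later: C7 and C8 are the two alkene carbons, each with one hydrogen. C5 is the central carbon of the partner, double-bonded to both neighbours, and O2 is its terminal atom. C7 is the carbon that takes the oxygen end of the partner, and C8 is the one that takes its central carbon. Two bonds form, C8-C5 and C7-O2. C7-C8 drops to a single bond, and C5-O2 drops to a single bond. At the saddle point the reacting atoms C5, O2, C7 and C8 form a ring of four atoms.

The product is an oxetane, a four-membered ring with one oxygen in it. In that new ring O2 links C5 and C7, and C8 links C5 and C7 from the other side. C5 now bears an exocyclic imino group, C7 the amino group and a hydrogen, C8 the methyl group and a hydrogen.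

Geometries from B3LYP-D3(BJ)/def2-SVP; on them electronic energies in the gas phase, barriers from the separated molecules. The barrier of this step: 27.9 kcal/mol at B3LYP-D3(BJ)/def2-SVP; 29.6 kcal/mol at ωB97M-V/def2-TZVP; the move, +1.7 kcal/mol. In its class, 193 steps computed alike, the same change comes to +1.0 kcal/mol in the median and to between -0.5 kcal/mol and +3.1 kcal/mol in eight of ten: this step lies inside that span. Here the allowance outweighs the class's median move, +1.0 kcal/mol; what carries over to a next step computed alike is the barrier at B3LYP-D3(BJ)/def2-SVP plus the class's median, with an allowance of 2.1 kcal/mol, as an estimate of the barrier at ωB97M-V/def2-TZVP: in the class itself that held for eight of ten or more of the steps. With nothing added this step's barriers at B3LYP-D3(BJ)/def2-SVP and at ωB97M-V/def2-TZVP lie 1.7 kcal/mol apart; once the median is added the distance is 0.7 kcal/mol (the sum: 28.9 kcal/mol): within the allowance. This step is one of the 193 steps counted.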